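`N#Cc1ccc([C@@H:6]2[CH:7]=[CH:2][CH2:3][C:1](=O)[O:9]2)cc1>>N#Cc1ccc(/[CH:6]=[CH:7]/[CH:2]=[CH2:3])cc1.O=[C:1]=[O:9]`

`O=[C:1]1[CH2:3][CH:2]=[CH:7][C@H:6](C(F)(F)F)[O:9]1>>O=[C:1]=[O:9].FC(F)(F)/[CH:6]=[CH:7]/[CH:2]=[CH2:3]`

The two reactions drawn here belong to one class: read from left to right, each is a retro-hetero-Diels-Alder loss of carbon dioxide from a 3,6-dihydro-2-pyranone to a diene.

The ring and the bonds that change in it are the same in the 4-cyanophenyl member and the trifluoromethyl member. Each reactant is a six-membered cyclic ester with one carbon-carbon double bond in its ring. Starting from the carbonyl carbon C1, the ring runs through the methylene carbon C3, then through C2 and C7, which share the double bond, then through the tetrahedral carbon C6 to the ring oxygen O9, which closes back onto C1. Two bonds break, C3-C1 and C6-O9, and the drawing shows no new bond between atoms that were unconnected. In the same step, C3-C2 rises to a double bond, C7-C6 rises to a double bond, C2-C7 drops to a single bond, and O9-C1 rises to a double bond.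

The two reactions differ in one group, the one on C6, which also carries a hydrogen. In the 4-cyanophenyl member, C6 bears a benzene ring with a cyano group para to the point of attachment; in the trifluoromethyl member, C6 bears a trifluoromethyl group. The changed group therefore stands directly on a reacting atom, at one end of the breaking C6-O9 bond. Each reaction gives carbon dioxide, built from C1, O9 and the carbonyl oxygen, and an open-chain diene. The diene has a methylene end at C3 and the changed group at C6, and its C7-C6 double bond is drawn trans.

Every barrier below is computed at B3LYP-D3(BJ)/def2-SVP in the gas phase; no structure is optimised anew for the other kind of energy: geometries and harmonic frequencies are those of B3LYP-D3(BJ)/def2-SVP; a barrier means, for both members, the height above the reactant at its lowest located minimum; gaps of 1.0 kcal/mol or less are left uncalled; a free energy here means 298.15 K and an ideal gas at 1 atm for every molecule.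

The barriers in electronic energy are 32.2 kcal/mol for the 4-cyanophenyl member and 43.6 kcal/mol for the trifluoromethyl member; between the two lies a gap of 11.4 kcal/mol, the 4-cyanophenyl member being the lower.

In free energy one finds a barrier of 31.3 kcal/mol for the 4-cyanophenyl member and of 40.7 kcal/mol for the trifluoromethyl member: the 4-cyanophenyl member has the lower one, by 9.4 kcal/mol.

The 4-cyanophenyl member's barrier moves by -0.9 kcal/mol from electronic energy to free energy, the trifluoromethyl member's by -2.9 kcal/mol; with its sign, as the trifluoromethyl member's barrier less the 4-cyanophenyl member's, the gap reads +11.4 kcal/mol and then +9.4 kcal/mol: a move of 2.0 kcal/mol.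

Among 387 counted pairs that 306 reactions of the class form, a gap moves by 0.5 kcal/mol in the median where a barrier moves by 2.1 kcal/mol (sizes alone), and by 1.1 kcal/mol or less in eight pairs of ten; counted over the 267 pairs whose gap is called in electronic energy: the same order in free energy in 242, the other order in 1, too close to call in 24; this pair is among those counted.

Where a further pair of the class comes in, what the gap is in electronic energy serves as the estimate in free energy, and 1.1 kcal/mol is what eight of ten keep within; against a gap's 0.5 kcal/mol, a barrier's own median move is 2.1 kcal/mol: twice as much or more; these numbers leave aside how near the harmonic treatment comes to the truth.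

Here the gap moves by 2.0 kcal/mol and so lies beyond the 1.1 kcal/mol that eight of ten keep; and the order stands: the lower barrier is the 4-cyanophenyl member's in electronic energy and in free energy.

How often such an estimate holds was counted on some computed cases of the class; for further cases it may hold less often.

Outside that comparison, on the same geometries, the more reliable ωB97M-V/def2-TZVP gives electronic barriers of 39.5 kcal/mol for the 4-cyanophenyl member and 49.7 kcal/mol for the trifluoromethyl member.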